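Notes to self on the cyano shift that closes a cyclopropene. What the forecaster could see: the two drawn structures, the list of bonds that change, the method and the medium. What it could not see: any energy, any length, any bond order from the calculation.

The structures. The reactant is `C/[N:5]=[C:8](O)/C=[C:3](/C)[C:1]#N`, an open chain. N5 carries a methyl group and is doubly bonded to C8. C8 bears the hydroxyl group and is linked through one unlabelled carbon to C3. C3 bears a methyl group and the cyano group, whose carbon is C1. The product is `C[N:5]([C:1]#N)[C@:8]1(O)C=[C:3]1C`. Reading one against the other: C8-C3 forms, and that closes a three-membered ring with the unlabelled carbon. N5-C1 forms, which puts the cyano group on nitrogen. C3-C1 breaks. C8-N5 drops to a single bond. The four reacting atoms N5, C8, C3 and C1 make a ring of four atoms at the transition state.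

Now the forecast. The forecaster pictured the cyano carbon bridging the carbon it leaves and the nitrogen it joins. It reasoned that the pi system of the cyano group should allow such bridging, so that both contacts to C1 would be stretched at the saddle point. The breaking contact was expected to be the longer of the two. On the position, the forecaster reasoned that the small unsaturated ring of the product would make the step cost energy overall. It argued that such a step should have its transition state on the product side. On the height, the forecaster thought that ring building and group transfer would have to be paid for at once, so the barrier should exceed that of ordinary sigmatropic shifts.

Then the calculation, geometry to begin with. The saddle point has C8-C3 at 1.98 Å and N5-C1 at 1.37 Å and C3-C1 at 2.25 Å at the transition state. For reference, the path starts with C3-C1 at 1.44 Å at the reactant end of the path. It finishes with N5-C1 at 1.33 Å at the product end of the path and C8-C3 at 1.48 Å. The calculation gives a single imaginary frequency of 438i cm-1. Looking at what moves in that mode, C3-C1 makes up 63% of the stretching of the three forming and breaking bonds in the imaginary mode, while N5-C1 makes up 2% of the stretching of the three forming and breaking bonds in the imaginary mode.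

How far has each bond gone? A word on definitions: the bond orders are of Wiberg's kind, in the IAO basis and the charges are IAO charges, at B3LYP-D3(BJ)/def2-SVP. By that count N5-C1 stands at 90% of its change in bond order at the transition state, and C3-C1 stands at 82% of its change in bond order. For the ring closure, C8-C3 stands at 42% of its change in bond order. The calculation also says that the bond order of C8-C3 at the transition state, 0.40, is smaller than that of N5-C1, 1.08. On the sequence, along the path C8-C3 lags behind N5-C1, and along the path the bonds change in one stage. Over the set, on average the three forming and breaking bonds stand at 71% of their change in bond order at the transition state.

Energies next. The convention: the level is M06-2X/def2-TZVP//B3LYP-D3(BJ)/def2-SVP in the gas phase and the energies are given in electronic energy, unless something else is named; a barrier is counted from the minimum at the reactant end of the path. The calculation gives a barrier of 84.9 kcal/mol in electronic energy above the minimum at the reactant end of the path at M06-2X/def2-TZVP//B3LYP-D3(BJ)/def2-SVP in the gas phase. Across the whole step it gives a reaction energy of 37.8 kcal/mol in electronic energy between the minima at the two ends of the path at M06-2X/def2-TZVP//B3LYP-D3(BJ)/def2-SVP in the gas phase.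

Verdicts, item by item. On the bond to nitrogen: the blind forecast of 1.95 Å for N5-C1 at the transition state came out 0.58 Å too long. On the bond that the cyano group leaves: the forecast of 2.05 Å for C3-C1 came out 0.20 Å too short. On the position of the saddle point: the blind forecast that the transition state would be late holds: this is a late transition state. On the height: the blind forecast of 49.0 kcal/mol for the barrier in electronic energy above the minimum at the reactant end of the path at M06-2X/def2-TZVP//B3LYP-D3(BJ)/def2-SVP in the gas phase came out 35.9 kcal/mol too low.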